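How high is the barrier for this step, `C[N+:3](C)([C@@H:5](CCCC#N)[CH3:7])[O-:6]>>N#CCCC[CH:5]=[CH2:7].C[N:3](C)[OH:6]`, and what does its transition state look like?

The forecaster's first thought on seeing these structures was that all the drawn bond changes should happen in a single step. As drawn, from left to right, this step is a Cope elimination.

Let us read the drawing together, because you can do that part without any computer. N3 carries a positive formal charge, and O6, bonded to it, carries a negative one. N3 also holds two methyl groups and C5. C5 bears a chain of three methylene groups that ends in the cyano group, and it also bears C7, a methyl group with H7 as one of its hydrogens. Going from left to right, H7-C7 breaks, H7-O6 forms, C5-N3 breaks, and C7-C5 rises to a double bond. One product holds that double bond at the end of its chain, and the other holds N3, O6 and H7.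

So what might the height of the climb depend on? The forecaster thought the substituents mild. It reasoned that the cyano group would stand too far from C5 to conjugate with the forming double bond. The forecaster argued that this group should have only a small inductive influence. The forecaster assumed that a methyl hydrogen would be less acidic and less weakened than one on a more substituted carbon, but it was mistaken about the acidity: in a plain alkyl group the methyl hydrogen is usually the more acidic one. On the forecaster's assumption, the barrier should be on the higher side.

And the geometry? The forecaster expected C5-N3 to be stretched only moderately at the transition state. It expected H7-C7 to be noticeably stretched and still far from broken. H7 should stand roughly midway between C7 and O6. Both breaking bonds would be only partly broken, and the new double bond would be only partly developed. The forecaster concluded that the transition state should be central.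

Now to the calculation, one question at a time, beginning with the distances you can picture straight from the drawing. Take H7-C7. The optimised structures show H7-C7 at 1.10 Å at the reactant end of the path and H7-C7 at 1.33 Å at the transition state. The forecast of 1.32 Å for H7-C7 is 0.01 Å shorter than the calculated value and counts as a hit.

Now C5-N3, the bond to the charged nitrogen. Its two distances are C5-N3 at 1.55 Å at the reactant end of the path and C5-N3 at 2.10 Å at the transition state. The forecast of 2.05 Å for C5-N3 is 0.05 Å shorter than the calculated value and counts as a hit.

What about the bond that forms? The computed path has H7-O6 at 1.27 Å and H7-O6 at 0.97 Å at the product end of the path. The four atoms from H7 round to N3 have an angle H7-C7-C5-N3 of 0° at the transition state.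

Which atoms move as the molecule crosses the top of the climb? The structure there carries a single imaginary frequency of 1116i cm-1. Of the stretching of the three forming and breaking bonds in the imaginary mode, H7-O6 makes up 53%. For the other bond to H7, of the stretching of the three forming and breaking bonds in the imaginary mode, H7-C7 makes up 47%. And for the bond to nitrogen, of the stretching of the three forming and breaking bonds in the imaginary mode, C5-N3 makes up 0%.

Now you can ask for the height of the climb. What follows is electronic energy at ωB97M-V/def2-TZVP on geometries from B3LYP-D3(BJ)/def2-SVP in the gas phase, with each barrier counted from the minimum at the reactant end of the path, wherever nothing else is named. For this step the calculation gives a barrier that comes to 25.7 kcal/mol in electronic energy above the minimum at the reactant end of the path at ωB97M-V/def2-TZVP//B3LYP-D3(BJ)/def2-SVP in the gas phase. The blind forecast of 30.0 kcal/mol for the barrier in electronic energy above the minimum at the reactant end of the path at ωB97M-V/def2-TZVP//B3LYP-D3(BJ)/def2-SVP in the gas phase lies 4.3 kcal/mol over the calculated value.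

The step as a whole has a 0.7 kcal/mol reaction energy in electronic energy between the minima at the two ends of the path at ωB97M-V/def2-TZVP//B3LYP-D3(BJ)/def2-SVP in the gas phase.

That leaves the look of the transition state. Bond orders are Wiberg bond orders in the IAO basis and charges are IAO charges, at B3LYP-D3(BJ)/def2-SVP. Watch the charged pair of the drawing, which opens with O6 with a charge of -0.71 e at the reactant end of the path and N3 with a charge of 0.28 e. Then come O6 with a charge of -0.49 e at the transition state and N3 with a charge of 0.11 e.

For the bonds themselves, the calculation finds an H7-C7 bond order of 0.48, a C5-N3 bond order of 0.39 and an H7-O6 bond order of 0.41. Between C7 and C5 stands a C7-C5 bond order of 1.35. The bond order of C5-N3 at the transition state, 0.39, is smaller than that of H7-C7, 0.48.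

How far has each bond come? H7-C7 stands at 49% of its change in bond order at the transition state, and H7-O6 stands at 47% of its change in bond order. H7-C7 and H7-O6 are about equally far along at the transition state. C5-N3 stands at 56% of its change in bond order at the transition state, and on average the three forming and breaking bonds stand at 51% of their change in bond order. The blind forecast that the transition state would be central holds: this is a central transition state.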